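`COc1cc(OC)[cH:6][c:1]([C:7]([N:3]2[CH2:2]C[C@]3(CCCN(Cc4cccc(C)c4)C3)[CH2:5]2)=[O:4])c1`

The part that moves is the bond C7-N3, which joins the carbonyl carbon C7 to the nitrogen N3 of a pyrrolidine ring in the molecule drawn here: `COc1cc(OC)[cH:6][c:1]([C:7]([N:3]2[CH2:2]C[C@]3(CCCN(Cc4cccc(C)c4)C3)[CH2:5]2)=[O:4])c1`

The step is a turn around the carbon-nitrogen bond of a tertiary amide. At one end of the axis, C7 carries O4 and the aromatic ring through C1, and that ring bears two methoxy groups. At the other end, N3 carries C2 and C5, two methylene carbons of the pyrrolidine ring. C5 is bonded to the spiro carbon, which the pyrrolidine shares with a piperidine ring, and the piperidine nitrogen carries a benzyl group with a methyl group on its aromatic ring. Before the turn C5 stands on the side of O4, and after the turn C2 does. The geometries and energies are those of OrbMol v2, which is a neural network potential.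

The forecaster began with the axis, reasoning that turning it had to break the donation of the nitrogen lone pair into the carbonyl, and that a pyrrolidine nitrogen, held fairly flat with its substituents tied back, was a good donor, which placed the barrier a little above that of an open dialkyl amide. It then weighed the aryl group, which it took to work the other way: in the planar amide the pyrrolidine ring at C2 or C5 forced the aryl ring at C1 out of the carbonyl plane, whereas at the saddle point the nitrogen substituents lay clear and the aryl ring could turn in and conjugate, trimming the barrier. The two methoxy groups, meta to C1, were judged to give little by resonance and only a mild inductive pull. The spiro centre, one atom beyond C5, seemed too remote to tell the two rotamers apart, which led the forecaster to treat start and end as almost equal in energy, and the distant benzylamine portion was cast as a spectator that might fold a little. With nothing around the molecule to reward the polar planar form, the forecaster added no extra stabilisation to the start. Finally it pictured the nitrogen pyramidalising at the transition state as the bond gave up its double-bond character and stretched.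

The computed path can now be set against those reasons. Barriers start from the first minimum, in gas-phase electronic energy. The molecule makes a climb of 13.0 kcal/mol to the saddle point. One initial conformer stands behind the barrier. On the barrier the forecaster offered 14.0 kcal/mol, which is 1.0 kcal/mol too high. The potential aims to copy ωB97M-V with def2-TZVPD. End minus start comes to 0.9 kcal/mol, and the two count as level.

The axis itself comes next. C7-N3 runs from 1.36 Å before the turn to 1.44 Å in the transition structure and to 1.35 Å after the turn. For the axis at the transition state the guess, 1.44 Å, equals what was computed. Before the turn the sum of the three bond angles at N3 is 356°, at the transition state about 330°, after the turn 359°. Two torsions follow the turn. The dihedral angle O4-C7-N3-C2 goes from about 160° before the turn to 59° at the transition state and to about 5° after the turn. At the transition state the torsion angle O4-C7-N3-C5 comes to -58°; it is about 5° before the turn and about -165° after the turn. At the saddle point both groups on N3 lean toward O4, one on each face of the carbonyl plane. The carbonyl group and its link to the aromatic ring remain to be read. C7-O4 goes from 1.22 Å through 1.21 Å at the saddle to 1.22 Å. C7-C1 is 1.50 Å before the turn, 1.49 Å in the transition state and 1.50 Å after the turn. C1-C7 turns as well on the way, and the departure from flat about C1-C7 goes from about 40° through about 0° in the transition structure to about 55°. This account covers one route of the turn. Only one of the two ways over the top was followed.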